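The structures of `C[Si:9](C)(C)[C:6](C1CCCC1)=[O:4]>>C[Si:9](C)(C)[O:4][C:6]C1CCCC1` place a trimethylsilyl group and a cyclopentyl ring on the same carbon, C6, which also carries O4 through a double bond. As drawn, from left to right, this step is a 1,2-shift of silicon from carbon to oxygen in an acylsilane. In the reactant C6 has three neighbours: Si9, O4 and one carbon of the cyclopentyl ring, a saturated ring of five carbons. C6 bears no hydrogen. O4 is terminal, bonded to C6 alone. Si9 carries three methyl groups and has C6 as its fourth neighbour, which makes carbon the only element bonded to silicon in this structure. No formal charge is drawn on any atom of either species. Three atoms take part in the change as drawn: Si9, C6 and O4. The three methyl groups stay on Si9 in both structures, and the cyclopentyl ring stays on C6 with its five carbons unchanged. The Si9-C6 bond breaks. The Si9-O4 bond forms, and C6-O4 drops to a single bond. In the product O4 now bears silicon and carbon, each through a single bond, and the trimethylsilyl group is attached through oxygen. C6 now has two neighbours, O4 and the ring carbon, and is drawn as a neutral carbon with two bonds, a carbene centre. Geometries from B3LYP-D3(BJ)/def2-SVP; on them electronic energies in the gas phase, barriers from the reactant at its lowest located minimum. 35.6 kcal/mol at B3LYP/def2-SVP, 37.4 kcal/mol at B3LYP-D3(BJ)/def2-SVP: this step's barrier moves by +1.8 kcal/mol between the two. That move has a median of +1.4 kcal/mol in its class (77 steps computed alike) and runs from +0.6 kcal/mol to +2.1 kcal/mol in eight of ten: this step lies inside that span. For a next step of this class computed alike: add the class's median to the barrier at B3LYP/def2-SVP and allow for 0.8 kcal/mol: in eight of ten or more of these steps the sum lay that near the barrier at B3LYP-D3(BJ)/def2-SVP. This step's own sum, 37.0 kcal/mol, misses its barrier at B3LYP-D3(BJ)/def2-SVP by 0.4 kcal/mol: within the allowance; with nothing added the two barriers lie 1.8 kcal/mol apart; this step is itself among the 77 steps counted.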